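Start with the groups around the reacting atoms, as you can read them off this reaction: `C[CH:8](N)/[N:6]=[CH:2]\[CH:7](C)C>>C[C:8](N)=[N+:6]=[CH-:2].C[CH2:7]C`. The steps classed with this one are steps that start from one molecule, taken from two public data sets and computed anew; they share one pattern of bonds with it: a carbon-hydrogen bond forms, a carbon-carbon bond breaks, a carbon-hydrogen bond breaks and a carbon-nitrogen single bond becomes a double bond. In the steps of one class the same bonds change and the same ones share an atom; the members have at most 10 non-hydrogen atoms.

So what do you have in front of you? The reactant is an imine, a single molecule with a double bond between C2 and N6. What sits on C2? One hydrogen and an isopropyl group, attached through C7, which carries two methyl groups. And what sits on the nitrogen? N6 is bonded to C8, a carbon that carries a methyl group, an amino group and the hydrogen H8. Now read across the arrow. Which bonds change? C7-C2 breaks, and the isopropyl group leaves the imine carbon. C8-H8 breaks and C7-H8 forms. C8-N6 rises to a double bond. Two molecules stand on the right. One is propane, with the former H8 now on C7. What is new in the other? N6 now has a double bond to each neighbour and bears a formal positive charge, C2 bears a formal negative charge beside its one hydrogen, and C8 bears the methyl and amino groups and no hydrogen.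

In this class one molecule passes through the saddle point; level, geometries and harmonic frequencies: B3LYP-D3(BJ)/def2-SVP, gas phase; both barriers count from the minimum at the reactant end of the path. To the electronic barrier is added the change in zero-point energy, the energy that a molecule's vibrations keep even at absolute zero. This step has an electronic barrier of 85.3 kcal/mol; with zero-point energy it stands at 79.5 kcal/mol: a correction of -5.8 kcal/mol. Among 69 steps of this class the correction runs from -6.5 kcal/mol to -4.4 kcal/mol in four cases of five, with -5.8 kcal/mol as its median; the step told here lies inside that range. With 5.8 kcal/mol taken off, the electronic barrier met the barrier with zero-point energy within 1.4 kcal/mol in at least four of five counted steps; the same serves for a further step of the class. Checked on this step itself: 79.5 kcal/mol from the rule, 79.5 kcal/mol from the calculation, a distance of 0.0 kcal/mol, inside the margin.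

How often such an estimate holds was counted on some computed cases of the class; for further cases it may hold less often.

With the geometries unchanged, a better level, ωB97M-V/def2-TZVP, gives this step an electronic barrier of 94.5 kcal/mol.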